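The bonds to be made and broken are named by the atom labels of the step `CC[N:3](C)/[CH:1]=[CH:8]\C(N)=O>>CC[N@@+:3]1(C)[C@@H:8](C(N)=O)[CH-:1]1`. The bonds that change in this step: a carbon-nitrogen bond forms and a carbon-carbon double bond becomes a single bond; the members of its class, steps that start from one molecule, drawn from a public data set and recomputed here, share this pattern. In the steps of one class the same bonds change and the same ones share an atom; the members have at most 10 non-hydrogen atoms. The reactant is a single open-chain molecule in which N3 is a tertiary amine nitrogen carrying an ethyl group, a methyl group and the alkene carbon C1. C1 is joined to C8 by a carbon-carbon double bond, and each of these two carbons carries one hydrogen. C8 also carries a primary amide group, attached through its carbonyl carbon. As drawn, the nitrogen on C1 and the amide group on C8 stand cis across the double bond. N3 and C8 are both bonded to C1 in the reactant, so the new bond joins two neighbours of the same carbon. In this step, N3-C8 forms and C1-C8 drops to a single bond. The product contains a new three-membered ring made up of N3, C1 and C8. N3 now bears four carbon substituents and a formal positive charge, while C1 bears one hydrogen and a formal negative charge. N3 and C8 are stereocentres in the product as drawn. On geometries from B3LYP-D3(BJ)/def2-SVP throughout: electronic energies in the gas phase, with barriers from the minimum at the reactant end of the path. Between B3LYP/def2-SVP and B3LYP-D3(BJ)/def2-SVP this step's barrier moves by -0.6 kcal/mol: from 87.1 kcal/mol to 86.5 kcal/mol. That move has a median of -0.4 kcal/mol in its class (96 steps computed alike) and runs from -1.3 kcal/mol to +0.4 kcal/mol in eight of ten: this step lies inside that span. In the median the class hardly moves, by -0.4 kcal/mol: what matters is the allowance; what carries over to a next step computed alike is the barrier at B3LYP/def2-SVP plus the class's median, with an allowance of 0.9 kcal/mol, as an estimate of the barrier at B3LYP-D3(BJ)/def2-SVP: the sum lay that near in eight of ten or more of the steps counted. This step's own barriers, 87.1 kcal/mol at B3LYP/def2-SVP and 86.5 kcal/mol at B3LYP-D3(BJ)/def2-SVP, differ by 0.6 kcal/mol; with the median added the sum reads 86.7 kcal/mol and misses by 0.2 kcal/mol: within the allowance. This step is itself among the 96 steps counted.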